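In `C[C:2]#[N+:3][S-:9].C[C:7](C)=[CH:5]c1ccco1>>C[C:2]1=[N:3][S:9][C:7](C)(C)[C@H:5]1c1ccco1`, two bonds have to be made, C2-C5 and S9-C7. The step drawn here, read from left to right, is a 1,3-dipolar cycloaddition of a nitrile sulfide to an alkene. The nitrile sulfide is a chain of three heavy atoms, C2, N3 and S9, with a methyl group on C2, a formal positive charge on N3 and a formal negative charge on S9. The alkene carries two methyl groups on C7, while C5 bears one hydrogen and a furan ring, joined through the ring carbon next to the ring oxygen. No atom leaves its partner in the drawing: C5-C7 drops to a single bond, and C2-N3, drawn triple in the nitrile sulfide, is drawn double in the product. The product carries no formal charges and holds a five-membered ring of one nitrogen, one sulfur and three carbons. Within that ring, N3 lies between C2 and S9, and C7 lies between S9 and C5. C5, which keeps its furan ring and its hydrogen, is drawn as a stereocentre. The geometries are those optimised in the gas phase, and a solvent model enters by single-point energies on them; one level serves throughout, B3LYP-D3(BJ)/def2-SVP, and the energies are electronic; every barrier is taken from the separated molecules. This step's barrier is 7.6 kcal/mol in the gas phase and 11.3 kcal/mol in a conductor-like polarizable continuum model of acetonitrile, and the shift is +3.7 kcal/mol. Looking at all 570 counted steps of this class, this change of medium moves the barrier by +2.6 kcal/mol in the median; +1.7 kcal/mol to +4.4 kcal/mol covers eight of ten steps; this step belongs to those counted and lies within that span. If a further step of this class is in question, the class's rule gives that step's barrier in the conductor-like model of acetonitrile as the one in the gas phase plus 2.6 kcal/mol, in most cases within 1.8 kcal/mol, the span's greatest distance from the median; the margin is as wide as the shift scatters in the class and says nothing of a model's accuracy; at 1.8 kcal/mol the margin is over half of the median's 2.6 kcal/mol: the rule says which way the barrier shifts rather than how far. Carried out on this step, the rule gives 7.6 kcal/mol plus 2.6 kcal/mol, that is 10.2 kcal/mol; the calculation in the conductor-like model of acetonitrile gives 11.3 kcal/mol; the gap, 1.1 kcal/mol, lies inside the margin; with nothing added the gap would be 3.7 kcal/mol.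

How often such an estimate holds was counted on some computed cases of the class; for further cases it may hold less often.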